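`NC(=O)[CH:5]=[CH2:7].O=[N+]([O-])c1cccc([C:2](=[O:4])[O:3][OH:10])c1>>NC(=O)[C@H:5]1[CH2:7][O:10]1.O=[N+]([O-])c1cccc([C:2]([OH:4])=[O:3])c1`

`FC(F)(F)[CH:5]=[CH2:7].O=[N+]([O-])c1cccc([C:2](=[O:4])[O:3][OH:10])c1>>FC(F)(F)[C@H:5]1[CH2:7][O:10]1.O=[N+]([O-])c1cccc([C:2]([OH:4])=[O:3])c1`

The two reactions drawn here belong to one class: read from left to right, each is an epoxidation of an alkene by a peracid (the Prilezhaev reaction).

Same in both reactions: the oxidant and the two-carbon alkene unit. The oxidant is a peracid on a benzene ring. C2 is the carbon bonded to the ring, with a double bond to O4 and a single bond to O3; O3 is bonded to O10, and O10 carries H10. A nitro group sits on the ring, meta to C2, and takes no part in the bond changes. The alkene is terminal: C7 is the methylene end, C5 the substituted carbon, and C7-C5 the double bond.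

O10 moves over to the alkene. C7-O10 and C5-O10 form, while O10-O3 and O10-H10 break. H10 lands on O4, so H10-O4 forms. C7-C5 drops to a single bond, C2-O4 drops to a single bond, and O3-C2 rises to a double bond.

The one group changed is the substituent on C5. The carbamoyl member has an amide group there, bonded through its carbonyl carbon; the trifluoromethyl member has a carbon bearing three fluorines. Either way the group sits directly on an atom that gains a bond to O10, and next to C7. It keeps all its own bonds.

Each alkene becomes an epoxide, a three-membered ring of two carbons and one oxygen, with the changed group on a ring carbon. The peracid becomes the matching carboxylic acid, meta-nitrobenzoic acid.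

Both kinds of energy are computed on one set of geometries, optimised at B3LYP-D3(BJ)/def2-SVP, with the harmonic frequencies from there; a gap is called only where it is larger than 1.0 kcal/mol; the barriers are given at B3LYP-D3(BJ)/def2-SVP, in the gas phase, all of them; either member's barrier starts from the separated molecules; the free energies are for 298.15 K, each molecule taken as an ideal gas at 1 atm; the free energy, unlike the electronic energy, counts that two separate molecules give up free motion to reach one saddle point.

In electronic energy the calculation gives 11.9 kcal/mol for the carbamoyl member and 16.5 kcal/mol for the trifluoromethyl member; between the two lies a gap of 4.6 kcal/mol, the carbamoyl member being the lower.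

For the carbamoyl member the barrier in free energy is 23.3 kcal/mol, for the trifluoromethyl member it is 27.3 kcal/mol; the gap is 4.0 kcal/mol, and the lower barrier is the carbamoyl member's.

The barriers move by +11.4 kcal/mol for the carbamoyl member and by +10.8 kcal/mol for the trifluoromethyl member between electronic energy and free energy; with its sign, as the trifluoromethyl member's barrier less the carbamoyl member's, the gap reads +4.6 kcal/mol and then +4.0 kcal/mol: a move of 0.6 kcal/mol.

Over 551 counted pairs, made of 404 reactions of this class, by size, the median move is 10.9 kcal/mol for a barrier and 0.3 kcal/mol for a gap, and eight gaps of ten move by 0.8 kcal/mol or less; among the 390 pairs with a called gap in electronic energy the order is the same in free energy for 361, the other way round for none and too close to call for 29; this pair is one of those counted.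

Where a further pair of the class comes in, the gap in free energy is usually found within 0.8 kcal/mol of the gap in electronic energy; a barrier by itself moves by 10.9 kcal/mol in the median, at least twice as far as a gap (0.3 kcal/mol); none of these numbers says how accurate the harmonic treatment is.

This pair's own move of the gap, 0.6 kcal/mol, lies within the 0.8 kcal/mol that covers eight cases of ten; the pair's order holds: the carbamoyl member has the lower barrier in electronic energy and in free energy.

How often such an estimate holds was counted on some computed cases of the class; for further cases it may hold less often.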